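Two fluorines on one reacting carbon, a methyl group on another: that is what the structures show at once in `[F:8][C:4][F:9].C[C:2]#[CH:1]>>C[C:2]1=[CH:1][C@:4]1([F:8])[F:9]`. The step drawn here, read from left to right, is an addition of a singlet carbene to an alkyne (a cyclopropene forms).

Now take the molecules one at a time. What is the molecule on the left? It is `[F:8][C:4][F:9]`, difluorocarbene, a single carbon, C4, that carries F8 and F9 and nothing else. You count two bonds at C4 as drawn, both to fluorine, and you find no hydrogen on it. And the other molecule? It is `[CH:1]#[C:2]C`, propyne, a chain of three carbons. Its triple bond joins C1 and C2. C1 is the terminal carbon and bears one hydrogen. C2 is the inner carbon and bears the methyl group. So the two ends of the triple bond carry different things. None of the three structures carries a formal charge as drawn.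

Which bonds change? Two bonds form, C4-C1 and C4-C2, and both new bonds run from the same atom, C4. C1-C2, a triple bond on the left, is drawn as a double bond on the right. What about the fluorines? F8 and F9 stand on C4 on both sides of the drawing. The hydrogen stays on C1 and the methyl group on C2.

What is new in `C[C:2]1=[CH:1][C:4]1([F:8])[F:9]`? A ring of three carbons, closed by those two new bonds, and C4 now bears four bonds: two in the ring, two to fluorine.

Counted from the separated molecules: electronic energies, gas phase, geometries from B3LYP-D3(BJ)/def2-SVP throughout. At M06-2X/def2-TZVP this step's barrier is 11.5 kcal/mol, at ωB97M-V/def2-TZVP 13.5 kcal/mol: a move by +2.0 kcal/mol. Eight of ten of the 35 steps of its class computed alike show a move between +1.0 kcal/mol and +1.9 kcal/mol, with a median of +1.6 kcal/mol: this step lies over the upper end of that span. A next step of this class computed alike: its barrier at M06-2X/def2-TZVP plus the class's median, give or take 0.6 kcal/mol, is what to expect at ωB97M-V/def2-TZVP: it held in eight of ten or more of these steps. For this step too the sum came within the allowance: 13.1 kcal/mol, 0.4 kcal/mol from its barrier at ωB97M-V/def2-TZVP; the allowance is the longer of the span's two sides, so a step beyond the span's nearer end can still lie within the allowance; with nothing added the two barriers lie 2.0 kcal/mol apart; this step is itself among the 35 steps counted.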